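What can be trusted before any energy is in hand? Only the drawing, so start there: `CC(=O)OCc1cc[c:1](-[c:8]2[n:3][o:6][c:5](=O)[o:9]2)o1>>CC(=O)OCc1cc[c:1]([N:3]=[C:8]=[O:9])o1.O=[C:5]=[O:6]`. On the left, C1 belongs to a furan ring, and the ring oxygen of that furan is one of its neighbours. The other carbon beside that oxygen carries a methylene group, and this bears the ester group. That ester group stands on no reacting atom. The substituent on C1 is a second ring. This ring has five atoms: one nitrogen, two oxygens and two carbons. Its atoms run C8, N3, O6, C5, O9, and C5 also carries a carbonyl oxygen.

As drawn, from left to right, this step is a loss of carbon dioxide from a dioxazolone to an isocyanate (the Lossen type).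

What must change? C1-N3 forms. C1-C8, N3-O6 and C5-O9 break. C8-O9 rises to a double bond, and O6-C5 rises to a double bond as well. C1 thus trades C8 for N3 as its partner, and C5 leaves with O6 and its carbonyl oxygen.

The drawing gives no energy, and a barrier is a barrier at some level. The saddle point and the minima on both sides were optimised at B3LYP-D3(BJ)/def2-SVP, and every other level here is a single point on those geometries. Unless something else is named, an energy here is an electronic energy at B3LYP-D3(BJ)/def2-SVP in the gas phase and a barrier is counted from the reactant at its lowest located minimum. So what has to be known? What does each other level do to the barrier, how high is the barrier at each, and what becomes of the reaction energy?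

Take M06-2X/def2-TZVP first. In electronic energy in the gas phase, the change from B3LYP-D3(BJ)/def2-SVP to M06-2X/def2-TZVP//B3LYP-D3(BJ)/def2-SVP raises the barrier, counted from the reactant at its lowest located minimum, by 8.1 kcal/mol. Then take ωB97M-V/def2-TZVP. In electronic energy in the gas phase, the change from B3LYP-D3(BJ)/def2-SVP to ωB97M-V/def2-TZVP//B3LYP-D3(BJ)/def2-SVP raises the barrier, counted from the reactant at its lowest located minimum, by 3.4 kcal/mol.

A shift leaves open the height itself. What are the barriers? Level after level on the same structures (the saddle point and the minima on both sides, from B3LYP-D3(BJ)/def2-SVP), the barrier in electronic energy above the reactant at its lowest located minimum in the gas phase reads 40.2 kcal/mol at B3LYP-D3(BJ)/def2-SVP, 48.3 kcal/mol at M06-2X/def2-TZVP and 43.6 kcal/mol at ωB97M-V/def2-TZVP.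

That leaves the two ends of the step, the separate molecules on each side. How do they stand to each other? The step carries a reaction energy that comes to -43.2 kcal/mol in electronic energy between the separate, relaxed molecules of the two sides at B3LYP-D3(BJ)/def2-SVP in the gas phase. Next comes a reaction energy that comes to -41.7 kcal/mol in electronic energy between the separate, relaxed molecules of the two sides at M06-2X/def2-TZVP//B3LYP-D3(BJ)/def2-SVP in the gas phase. Last stands a reaction energy that comes to -40.3 kcal/mol in electronic energy between the separate, relaxed molecules of the two sides at ωB97M-V/def2-TZVP//B3LYP-D3(BJ)/def2-SVP in the gas phase.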